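Two bonds have to be made and two broken in `CC(=O)O[c:6]1nc[cH:4][n:3][n:2]1.COB(OC)[C:5]#[CH:9]>>COB(OC)[c:5]1[cH:4]cn[c:6](OC(C)=O)[cH:9]1.[N:3]#[N:2]`: C6-C9 and C4-C5 form, C6-N2 and N3-C4 break. What do those labels stand for in the drawn molecules? C6 is the ring carbon that bears the acetoxy group, and it is bonded to N2 and to an unlabelled ring nitrogen. C4 carries a hydrogen and is bonded to N3 and to an unlabelled ring carbon. The six-membered ring holds three nitrogens, and C6 and C4 stand opposite each other across it. In the alkyne, C5 carries the boron with its two methoxy groups, and C9 carries a hydrogen. With C6-N2 and N3-C4 broken, N2 and N3 are bonded only to each other and leave as dinitrogen. The new ring is again six-membered, now with one nitrogen, and C9 stands between C6 and C5. The saddle point and the minima on both sides were optimised at B3LYP-D3(BJ)/def2-SVP in the gas phase; every other level named below is a single point on those geometries. The step drawn here, read from left to right, is a Diels-Alder reaction of a triazine or pyridazine with an alkyne in which dinitrogen leaves in the same kinetic step. From the saddle point the path followed at this level leads down to the aromatic ring and dinitrogen and passes the bicyclic adduct's geometry without stopping at a minimum.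

Two questions stay open. How high is the saddle point? And how far does that number differ from one level to the next on the same geometries? To fix the terms: what follows is electronic energy at B3LYP-D3(BJ)/def2-SVP in the gas phase, with each barrier counted from the separated molecules, wherever nothing else is named. The differences come first, each taken from the geometry's own level. What happens if only the basis set changes? Set against B3LYP-D3(BJ)/def2-SVP, B3LYP-D3(BJ)/6-31G(d)//B3LYP-D3(BJ)/def2-SVP moves the barrier, counted from the separated molecules, by 0.9 kcal/mol: the two values count as about the same; both barriers are in electronic energy in the gas phase. And what of a different functional with the basis set of the geometry's own level? Set against B3LYP-D3(BJ)/def2-SVP, PBE0-D3(BJ)/def2-SVP//B3LYP-D3(BJ)/def2-SVP lowers the barrier, counted from the separated molecules, by 3.3 kcal/mol; both barriers are in electronic energy in the gas phase. That same functional with a further basis set is the next level to ask about. Set against B3LYP-D3(BJ)/def2-SVP, PBE0-D3(BJ)/def2-TZVP//B3LYP-D3(BJ)/def2-SVP moves the barrier, counted from the separated molecules, by 0.5 kcal/mol: the two values count as about the same; both barriers are in electronic energy in the gas phase. One level remains, with a functional and a basis set of its own. Set against B3LYP-D3(BJ)/def2-SVP, ωB97X-D/6-311+G(d,p)//B3LYP-D3(BJ)/def2-SVP raises the barrier, counted from the separated molecules, by 6.0 kcal/mol; both barriers are in electronic energy in the gas phase.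

Now the barriers themselves, in the same order of levels, with the geometry's own level at the head. Level after level on the same structures (the saddle point and the minima on both sides, from B3LYP-D3(BJ)/def2-SVP), the barrier in electronic energy above the separated molecules in the gas phase reads 16.9 kcal/mol at B3LYP-D3(BJ)/def2-SVP, 16.0 kcal/mol at B3LYP-D3(BJ)/6-31G(d), 13.6 kcal/mol at PBE0-D3(BJ)/def2-SVP, 17.4 kcal/mol at PBE0-D3(BJ)/def2-TZVP and 22.9 kcal/mol at ωB97X-D/6-311+G(d,p).

A careful reader asks one thing more: what lies between the two ends of the step? The calculation puts it at a -94.1 kcal/mol reaction energy at B3LYP-D3(BJ)/def2-SVP in the gas phase, in electronic energy, between the separate, relaxed molecules of the two sides. Next comes a -94.1 kcal/mol reaction energy at B3LYP-D3(BJ)/6-31G(d)//B3LYP-D3(BJ)/def2-SVP in the gas phase, in electronic energy, between the separate, relaxed molecules of the two sides. The remaining levels bring a -95.7 kcal/mol reaction energy at PBE0-D3(BJ)/def2-SVP//B3LYP-D3(BJ)/def2-SVP in the gas phase, in electronic energy, between the separate, relaxed molecules of the two sides, a -93.8 kcal/mol reaction energy at PBE0-D3(BJ)/def2-TZVP//B3LYP-D3(BJ)/def2-SVP in the gas phase, in electronic energy, between the separate, relaxed molecules of the two sides and a -95.0 kcal/mol reaction energy at ωB97X-D/6-311+G(d,p)//B3LYP-D3(BJ)/def2-SVP in the gas phase, in electronic energy, between the separate, relaxed molecules of the two sides.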